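Question: for the insertion of the alkene `[CH2:1]=[CH2:5]` into the four-membered ring of `[H]/N=[C:3]1\[CH2:4]OC1=C`, giving `[H]/N=C1/CCCOC1=C`, how high is the barrier, how long are the changing bonds at the saddle point, and where does the transition state stand between the two sides?

The forecaster thought at once of an alkene placing its two carbons into a ring bond in one motion. The forecaster reasoned that such an insertion should be costly by nature, because the breaking bond and the alkene would have to overlap in an awkward cyclic array. Two features were expected to ease the cost. The forecaster argued that the small ring would weaken the bond to be broken. It reasoned further that the imine group and the neighbouring enol ether unit could spread out the electron density that the stretching bond would set free. The alkene was thought to bring no help of its own. Weighing these points, the forecaster expected a barrier that would be demanding but that the reaction could overcome. The forecaster judged that the reaction should release much energy and that two bonds would form while one breaks. From this it expected a central transition state. The breaking bond was pictured as stretched but not severed, and the forecaster expected the new bond at the imine carbon to be somewhat longer than the breaking one.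

The drawn structures give the bookkeeping. In the reactant ring, C3 bears the imine nitrogen and C4 is the methylene group next to the ring oxygen. Between reactant and product C4-C3 breaks, C4-C1 forms and C5-C3 forms, and the alkene bond C5-C1 drops to a single bond. The four labelled carbons make up a ring of four atoms at the saddle point.

On the geometry, the calculation gives C4-C1 at 2.43 Å and C5-C3 at 1.79 Å and C4-C3 at 1.90 Å at the transition state. A word on the quantities that come next: the bond orders are of Wiberg's kind, in the IAO basis and the charges are IAO charges, at B3LYP-D3(BJ)/def2-SVP on the data set's geometries. For the two new bonds the calculation finds that the bond order of C4-C1 at the transition state, 0.23, is smaller than that of C5-C3, 0.60. For the ring bond it gives a bond order of 0.58 for C4-C3 at the transition state, and for the alkene bond a bond order of 1.33 for C5-C1. On how far the three have come: on average the three forming and breaking bonds stand at 41% of their change in bond order. The spread among them is expressed by a synchronicity of 0.77 at the transition state.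

Now the energies, with their convention: unless something else is named, an energy here is an electronic energy at B3LYP-D3/TZVP in the gas phase, and a barrier is counted from the separate reactants, each as the data set optimised it on its own. Bond orders and charges are ours, at B3LYP-D3(BJ)/def2-SVP on the geometries of the RGD1 data set; the energies are that set's own, at B3LYP-D3/TZVP; the set assigned the saddle point to this reaction with a trained classifier, and it reports no path followed from it at a DFT level. The calculation gives a 72.1 kcal/mol barrier in electronic energy at B3LYP-D3/TZVP in the gas phase (above the separate reactants, each as the data set optimised it on its own). Between the two sides it gives a -43.0 kcal/mol reaction energy in electronic energy at B3LYP-D3/TZVP in the gas phase (between the molecules of the two sides, each as the data set optimised it on its own). The back reaction has a reverse barrier of 115.1 kcal/mol in electronic energy at B3LYP-D3/TZVP in the gas phase (above the product as the data set optimised it on its own).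

The verdicts follow, item by item. On the barrier: the blind forecast of 47.0 kcal/mol for the barrier in electronic energy at B3LYP-D3/TZVP in the gas phase (above the separate reactants, each as the data set optimised it on its own) lies 25.1 kcal/mol under the calculated value. On the new bond at the imine carbon: the blind forecast of 2.25 Å for C5-C3 at the transition state is 0.46 Å longer than the calculated value. On the ring bond: the forecast of 2.10 Å for C4-C3 is 0.20 Å longer than the calculated value. On the position of the saddle point: the blind forecast that the transition state would be central holds: this is a central transition state.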